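Which bonds change when this diazo compound meets this imine, and what can the calculation say about the step? Good question; start with the groups on the reacting atoms, as they stand in the drawing: `COC(=O)[CH:1]=[N+:4]=[N-:9].C/[CH:5]=[N:7]/C>>COC(=O)[C@H:1]1[N:4]=[N:9][N:7](C)[C@H:5]1C`. The step drawn here, read from left to right, is a 1,3-dipolar cycloaddition of a diazo compound to an imine.

On the left, the diazo compound has C1 carrying one hydrogen and a methyl ester group. C1 is double-bonded to N4, which bears the positive formal charge, and N4 is double-bonded to the terminal N9, which bears the negative formal charge. The imine has C5 carrying one hydrogen and a methyl group; C5 is double-bonded to N7, and N7 carries a methyl group of its own. On the right stands one molecule, a neutral five-membered ring of two carbons and three nitrogens, running C1, N4, N9, N7, C5 and closing back on C1. Two new bonds make that ring: C1-C5 forms between the two carbons, and N9-N7 forms between the terminal nitrogen of the diazo unit and the imine nitrogen. C1-N4 drops to a single bond, and C5-N7 drops to a single bond. The double bond of the ring lies between N4 and N9. C1 and C5 are now stereocentres, each with its configuration drawn.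

Each reaction energy is taken between the separate, relaxed molecules of the two sides; one set of geometries, optimised at B3LYP-D3(BJ)/def2-SVP, serves both levels; the comparison is of electronic energies in the gas phase. For this step the calculation gives a reaction energy of -16.7 kcal/mol at M06-2X/def2-TZVP and of -20.5 kcal/mol at ωB97M-V/def2-TZVP; the shift is -3.8 kcal/mol. In this class, with 68 steps counted, the shift has its median at -3.7 kcal/mol; -4.2 kcal/mol to -2.9 kcal/mol holds eight of ten; this step is among those counted and lies inside that span. For a further step of this class, its reaction energy at M06-2X/def2-TZVP less 3.7 kcal/mol stands for the one at ωB97M-V/def2-TZVP, with a margin of 0.8 kcal/mol, that span's farthest reach from its median; that margin is on the change of level alone. On this step: -16.7 kcal/mol less 3.7 kcal/mol gives -20.4 kcal/mol; at ωB97M-V/def2-TZVP the calculation gives -20.5 kcal/mol; 0.1 kcal/mol apart, inside the margin.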